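Question: which bonds change in the step `COC(=O)C[NH2+:4][BH3-:7].C[C:3](C(F)(F)F)=[O:9]>>COC(=O)C[NH:4][BH2:7].C[C@@H:3](C(F)(F)F)[OH:9]`, and how far, and which way, is its reaction energy corrected between two kinds of energy?

Answer: on the left, a methylene group bearing the ester group sits on the nitrogen N4 of `[BH3-][NH2+]CC(=O)OC`, and a methyl group and a trifluoromethyl group sit on the carbonyl carbon C3 of `CC(=O)C(F)(F)F`. The step drawn here, read from left to right, is a transfer of two hydrogens from an amine borane to a carbonyl group.

In `COC(=O)C[NH2+:4][BH3-:7]`, N4 carries a formal positive charge and the hydrogen H4, while the neighbouring boron atom B7 carries a formal negative charge and the hydrogen H7. In `C[C:3](C(F)(F)F)=[O:9]`, the carbonyl oxygen O9 is double-bonded to C3. The right side holds `COC(=O)C[NH:4][BH2:7]` and `C[C@@H:3](C(F)(F)F)[OH:9]`. Two new bonds stand there: H7-C3 and H4-O9. Two bonds are gone: B7-H7 and H4-N4. C3-O9 drops to a single bond, and O9 with H4 makes up the hydroxyl group of the alcohol `C[C@H:3]([OH:9])C(F)(F)F`. C3 now bears four different groups and is drawn as one enantiomer. In `[BH2:7][NH:4]CC(=O)OC`, neither N4 nor B7 has a formal charge; B7 has three bonds as drawn, and N4 has one hydrogen.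

The class is one in which two molecules become two others; a reaction energy here is the product side's energy less the reactant side's, taken between the separate, relaxed molecules of the two sides; energies, geometries and harmonic frequencies alike come from B3LYP-D3(BJ)/def2-SVP, gas phase. A correction of +1.8 kcal/mol leads from this step's reaction energy of -25.3 kcal/mol in electronic energy to -23.5 kcal/mol with zero-point energy. The correction is a change in zero-point energy, the energy that every vibration keeps even at absolute zero: the product side's less the reactant side's. Over 2,071 computed steps of every class in which two molecules become two others (up to 23 non-hydrogen atoms), the median correction is +1.2 kcal/mol, four in five from -0.2 kcal/mol to +1.8 kcal/mol; for a step whose class is not counted, that gives: electronic reaction energy plus 1.2 kcal/mol, margin 1.4 kcal/mol. A step run backwards has the opposite correction, though, so that estimate holds only for steps like those counted. Set apart as this class, 296 counted steps show a median correction of +1.7 kcal/mol, with +1.1 kcal/mol to +2.2 kcal/mol for four in five; the step told here stands inside that range. To estimate the reaction energy with zero-point energy of a further step of this class, add 1.7 kcal/mol to its electronic reaction energy and allow 0.6 kcal/mol (how far that range reaches from its median); both margins are on the correction between the two kinds of energy, neither on the level's own error. The coarser rule, worked on this step, gives -24.1 kcal/mol where the calculation has -23.5 kcal/mol: 0.6 kcal/mol apart, inside the coarser rule's margin of 1.4 kcal/mol. With the class's median instead, -25.3 kcal/mol plus 1.7 kcal/mol makes -23.6 kcal/mol, 0.1 kcal/mol away from the computed -23.5 kcal/mol, inside the class's margin of 0.6 kcal/mol; here the class's rule comes nearer.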